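`COB(OC)[C@@H]1C[C@:5]2(C)[N:7]=[CH:3][C@H:4]1[N:6]=[N:8]2`

Start with what sits where in the drawing. C5 carries a methyl group and is bonded to N7, N8 and a ring methylene. C4 carries one hydrogen and is bonded to N6, C3 and the ring carbon that holds a boron atom with two methoxy groups. C3 carries one hydrogen, and C3-N7 is drawn as a double bond. The reactant is a bicycle: a nitrogen-nitrogen double bond bridges a six-membered ring.

The step as drawn is `COB(OC)[C@@H]1C[C@:5]2(C)[N:7]=[CH:3][C@H:4]1[N:6]=[N:8]2>>COB(OC)[C@@H]1C[C:5](C)=[N:7][CH:3]=[CH:4]1.[N:6]#[N:8]`. As drawn, from left to right, this step is a retro-Diels-Alder loss of dinitrogen from the bicyclic adduct of an azine and an alkene. Reading from left to right, C5-N8 and N6-C4 break, and N6 and N8 leave as dinitrogen. C5-N7 rises to a double bond, C4-C3 rises to a double bond, N6-N8 rises to a triple bond, and C3-N7 drops to a single bond.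

From these structures the forecaster expected a single stage, with one transition state and no intermediate. It reasoned that C5-N8 would change before N6-C4. The forecaster argued that the lone pair on N7 would help C5 as C5-N8 stretched. C4 was thought to have only C3 to lean on, and that help should come only once the double bond had shifted away from C3-N7. The forecaster judged that the transition state would be central. It reasoned that the cost of opening the bicycle would be paid before any conjugation paid it back. The forecaster also thought the help at C5 should lower the barrier somewhat.

Now to the calculation. Unless the sentence names something else, read every energy as electronic energy at B3LYP-D3(BJ)/def2-SVP in the gas phase and every barrier as measured from the minimum at the reactant end of the path. The bond orders are of Wiberg's kind, in the IAO basis and the charges are IAO charges.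

The atoms to watch on the way are C5 and C4. Once 25% of the stretch of the path in which the bonds change lies behind, the electronic energy at B3LYP-D3(BJ)/def2-SVP in the gas phase has come to 7.1 kcal/mol above the minimum at the reactant end of the path; C5-N8 measures 1.78 Å (bond order 0.60), N6-C4 measures 1.83 Å (0.59).

Where does the transition state lie? The transition state comes at 27% of the stretch of the path in which the bonds change. The blind forecast that the transition state would be central does not hold: judged by how far the bond changes have come at the transition state, 38% on average (under 40% early, over 60% late), the transition state is early; the per cent of the stretch says where it lies on the way, which is another measure.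

How high is the pass? A second level gives a barrier of 10.7 kcal/mol in electronic energy above the minimum at the reactant end of the path at ωB97M-V/def2-TZVP//B3LYP-D3(BJ)/def2-SVP in the gas phase. The path itself has a barrier of 7.1 kcal/mol in electronic energy above the minimum at the reactant end of the path at B3LYP-D3(BJ)/def2-SVP in the gas phase. The blind forecast of 27.0 kcal/mol for the barrier in electronic energy above the minimum at the reactant end of the path at B3LYP-D3(BJ)/def2-SVP in the gas phase came out 19.9 kcal/mol too high.

Do C5-N8 and N6-C4 break together or one after the other? At the transition state, N6-C4 and C5-N8 are about equally far along. Along the path, C5-N8 has made half of its change by 35% of the stretch of the path in which the bonds change. Likewise, N6-C4 has made half of its change by 34% of that stretch. The blind forecast that C5-N8 would change before N6-C4 along the path stays open: the calculation does not settle it. As for the shape of the whole climb and descent, the forecast that the path would run in one stage holds: the path runs in one stage.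

Staying with C5 and C4, once 98% of the stretch of the path in which the bonds change lies behind, the electronic energy at B3LYP-D3(BJ)/def2-SVP in the gas phase has come to 21.0 kcal/mol below the minimum at the reactant end of the path; C5-N8 measures 2.45 Å (bond order 0.05), N6-C4 measures 2.52 Å (0.05). The path goes on beyond the point at 98% of that stretch: the energy there is still 13.2 kcal/mol above the minimum at the product end of the path. The calculation gives a reaction energy that comes to -34.2 kcal/mol in electronic energy between the minima at the two ends of the path at B3LYP-D3(BJ)/def2-SVP in the gas phase.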